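`C[N+:9](C)([O-:4])[CH2:2]/[CH:8]=[CH:1]/C=O`

Two methyl groups sit on the nitrogen N9 and an aldehyde group sits on C1 in `C[N+:9](C)([O-:4])[CH2:2]/[CH:8]=[CH:1]/C=O>>C[N:9](C)[O:4][C@H:1](C=O)[CH:8]=[CH2:2]`. As drawn, from left to right, this step is a [2,3]-Meisenheimer rearrangement of an allylic amine oxide. On the left, N9 also carries the oxygen O4 and the methylene carbon C2, with a formal plus charge on N9 and a formal minus charge on O4. C2 is joined to C8, and C8 is double-bonded to C1, which also bears one hydrogen. On the right, both formal charges are gone and O4 links N9 to C1. C1 is now a stereocentre, carrying its hydrogen, the aldehyde group, O4 and the vinyl group made up of C8 and C2. C1-O4 forms. C2-N9 breaks. C1-C8 drops to a single bond. C8-C2 rises to a double bond. Every structure stays as optimised in the gas phase; a solvent model changes the energy alone; as its zero a barrier has the reactant at its lowest located minimum; all barriers rest on electronic energies from B3LYP-D3(BJ)/def2-SVP. In the gas phase this step's barrier is 10.5 kcal/mol; in a conductor-like polarizable continuum model of toluene it is 13.6 kcal/mol: the change of medium shifts the barrier by +3.1 kcal/mol. Taking the 91 counted steps of the class together, the shift of the barrier has +2.4 kcal/mol as its median and +1.1 kcal/mol to +3.1 kcal/mol as the span of eight in ten; this step, itself counted, lies at the upper edge of that span. If a further step of this class is in question, add 2.4 kcal/mol to its barrier in the gas phase to estimate the one in the conductor-like model of toluene; that estimate has a margin of 1.3 kcal/mol, the span's greatest distance from the median; the margin speaks of the shift alone and leaves open whether the continuum model is right; with 1.3 kcal/mol of margin on 2.4 kcal/mol, eight cases of ten share the sign of the shift, while its size runs from +1.1 kcal/mol to +3.1 kcal/mol: which way is settled, how far is not. Taking this step as the case, 10.5 kcal/mol plus 2.4 kcal/mol is 12.9 kcal/mol; in the conductor-like model of toluene the calculation finds 13.6 kcal/mol; the two lie 0.7 kcal/mol apart, inside the margin; had nothing been added, 3.1 kcal/mol would lie between the two. B3LYP-D3(BJ)/def2-SVP puts this step's gas-phase barrier too low: on the same geometries ωB97M-V/def2-TZVP gives 24.4 kcal/mol.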